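`COC(=O)c1ccc([C:2]2=[CH:7][C@@H:9]3O[C@H:4]2[CH:8]=[CH:5]3)cc1`

A: Start with what sits on the reacting atoms. C2 carries an aryl ring, and that ring bears a methyl ester group opposite its link to C2. C7, the partner of C2 in the double bond, carries one hydrogen. C9 and C4 are the bridgeheads: each holds one hydrogen, and an oxygen links the two. Between them runs the second alkene, made of C5 and C8.

B: And the step itself?

A: As drawn, the step is `COC(=O)c1ccc([C:2]2=[CH:7][C@@H:9]3O[C@H:4]2[CH:8]=[CH:5]3)cc1>>COC(=O)c1ccc([C:2]#[CH:7])cc1.o1[cH:9][cH:5][cH:8][cH:4]1`. The step drawn here, read from left to right, is a retro-Diels-Alder loss of an alkyne from a 7-oxanorbornadiene to a furan.

B: Which bonds have to change, reading only the two sides of the arrow?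

A: C9-C7 and C4-C2 break, so one molecule becomes two. C9-C5 and C8-C4 rise to double bonds, and C5-C8 drops to a single bond. C2-C7 rises to a triple bond. The oxygen keeps both its bonds, to C9 and to C4, and the ester group and the aryl ring stay as they are. On the right of the arrow stand the arylalkyne, with C2 and C7 as its triple bond, and furan, with C9, C5, C8 and C4 as its four ring carbons.

B: What would one expect from those structures, with no calculation at hand?

A: The forecaster reasoned that C9-C7 and C4-C2 would loosen to different degrees. It argued that the ester-bearing aryl ring on C2 could delocalize partial radical or negative character as that bond loosened. C4-C2 should therefore change earlier along the path, and C9-C7 should lag behind it.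

B: And the energy of the step?

A: The forecaster judged that regaining the furan ring and the triple bond would help, but it judged the step to stay uphill in electronic energy. It inferred that an uphill step should have a late transition state. The forecaster expected the regained furan ring and the ester-bearing aryl group to ease the barrier.

B: Would the two cleavages separate into stages?

A: The forecaster expected them to overlap enough for one stage, with no hidden intermediate along the path.

B: Then let us walk the path. What are the terms of the account?

A: Unless something else is named, an energy here is an electronic energy at B3LYP-D3(BJ)/def2-SVP in the gas phase, and a barrier is counted from the minimum at the reactant end of the path. Bond orders are Wiberg bond orders in the IAO basis. The two bonds to read at each point are C9-C7 and C4-C2, by length and by order. 4% into the stretch of the path in which the bonds change, the electronic energy at B3LYP-D3(BJ)/def2-SVP in the gas phase stands at 10.2 kcal/mol above the minimum at the reactant end of the path; C9-C7 is 1.58 Å long (bond order 0.94), C4-C2 is 1.71 Å long (0.85).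

B: Where does the transition state lie?

A: The transition state comes at 55% of the stretch of the path in which the bonds change.

B: What do C9-C7 and C4-C2 look like at that point?

A: 55% into the stretch of the path in which the bonds change, the electronic energy at B3LYP-D3(BJ)/def2-SVP in the gas phase stands at 34.6 kcal/mol above the minimum at the reactant end of the path; C9-C7 is 1.90 Å long (bond order 0.54), C4-C2 is 2.44 Å long (0.26). At 55% of that stretch the path is not yet at its end: the energy there lies 29.4 kcal/mol above the minimum at the product end of the path. The calculation gives a reaction energy of 5.2 kcal/mol in electronic energy between the minima at the two ends of the path at B3LYP-D3(BJ)/def2-SVP in the gas phase.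

B: How high is the barrier?

A: The profile of the path gives a barrier in electronic energy above the minimum at the reactant end of the path at B3LYP-D3(BJ)/def2-SVP in the gas phase that comes to 34.6 kcal/mol. Beside it stands a barrier in electronic energy above the minimum at the reactant end of the path at ωB97M-V/def2-TZVP//B3LYP-D3(BJ)/def2-SVP in the gas phase that comes to 41.9 kcal/mol. On the height, the blind forecast of 30.0 kcal/mol for the barrier in electronic energy above the minimum at the reactant end of the path at B3LYP-D3(BJ)/def2-SVP in the gas phase came out 4.6 kcal/mol too low.

B: And the place of the saddle point on the path?

A: The blind forecast that the transition state would be late does not hold: judged by how far the bond changes have come, the transition state is central.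

B: Do the two bonds change together or one after the other?

A: Take them one at a time. C4-C2 is half changed at 36% of the stretch of the path in which the bonds change. C9-C7 is half changed at 58% of that stretch. At the transition state, C9-C7 is less advanced than C4-C2. As to the sequence, the blind forecast that C4-C2 would change before C9-C7 along the path holds: along the path C9-C7 lags behind C4-C2. The forecast that the path would run in one stage holds: along the path the bonds change in one stage.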